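The groups on and next to the reacting atoms stand in the structures as drawn: `[CH:1]#[N+:5][NH-:4].COC[C:3](C(=O)OC)=[O:9]>>COC[C@:3]1(C(=O)OC)[NH:4][N:5]=[CH:1][O:9]1`. The step drawn here, read from left to right, is a 1,3-dipolar cycloaddition of a nitrile imine to a carbonyl group.

In the nitrile imine `[CH:1]#[N+:5][NH-:4]`, the chain of reacting atoms runs C1, N5, N4. C1 bears one hydrogen and is joined to N5 by a triple bond. N5 bears the formal positive charge, and N4 bears one hydrogen and the formal negative charge. Beyond its three reacting atoms, this partner holds these two hydrogens alone.

The carbonyl partner `COC[C:3](C(=O)OC)=[O:9]` offers C3 and O9, joined by a double bond. C3 bears two groups: a methoxymethyl group, attached through its methylene end, and a methyl ester group, attached through its own carbonyl carbon. The ester carbonyl thus stands directly beside the reacting carbon, and the ether oxygen stands one carbon away from it. O9 is bonded to C3 alone.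

Two bonds form in this step. C1-O9 joins the carbon end of the nitrile imine to the carbonyl oxygen, and N4-C3 joins its nitrogen end to the carbonyl carbon. In the same step, C1-N5 goes from a triple to a double bond and O9-C3 drops to a single bond.

The product `COC[C@:3]1(C(=O)OC)[NH:4][N:5]=[CH:1][O:9]1` holds a new five-membered ring of C3, N4, N5, C1 and O9, and both formal charges are absent from it. C1 now bears O9, and N4 retains its hydrogen. C3 is a stereocentre, drawn in one configuration, bearing N4, O9, the methoxymethyl group and the methyl ester group.

Barriers from the separated molecules, in electronic energy, in the gas phase, on geometries optimised at B3LYP-D3(BJ)/def2-SVP. 2.1 kcal/mol at B3LYP-D3(BJ)/def2-SVP, 4.1 kcal/mol at ωB97M-V/def2-TZVP: this step's barrier moves by +2.0 kcal/mol between the two. Over 35 steps of the class, computed alike, that change has a median of +2.4 kcal/mol; its middle eight tenths run from +1.5 kcal/mol to +4.5 kcal/mol: this step lies inside that span. The barrier at B3LYP-D3(BJ)/def2-SVP with the class's median added came within 2.1 kcal/mol of the barrier at ωB97M-V/def2-TZVP in eight of ten or more of these steps: allow for as much on a next step of the class. On this step itself 2.1 kcal/mol with the median added gives 4.5 kcal/mol, 0.4 kcal/mol from the 4.1 kcal/mol at ωB97M-V/def2-TZVP: within that allowance; without the median added the miss is 2.0 kcal/mol; this step is one of the 35 steps counted.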